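`NC(=O)/[CH:2]=[CH:8]\[NH:5]N`

Take the bonds that have to be made and broken among C2, C8 and N5 in this reaction: `NC(=O)/[CH:2]=[CH:8]\[NH:5]N>>NC(=O)[C@@H:2]1[CH-:8][N@@H+:5]1N`. In this step a carbon-nitrogen bond forms and a carbon-carbon double bond becomes a single bond; the steps of its class, steps that start from one molecule, taken from a public data set and computed anew, all share this pattern of bonds between the same elements. The sorting looks at the changing bonds and at which of them share an atom, at nothing beyond in the molecule; the members hold up to 10 non-hydrogen atoms.

What do you have at the start? Read the left-hand side with me: an open chain with no ring and no formal charge anywhere. C2 and C8 are joined by the double bond, and each of them carries one hydrogen. On C2 you find the primary amide group, its carbonyl carbon bonded directly to C2. On C8 you find N5, which carries one hydrogen of its own and a terminal amino group, the two nitrogens making a hydrazine unit. Which atoms meet? Count along the chain: C2, C8, N5. The new bond N5-C2 joins the two ends of that stretch, and C8-C2 drops to a single bond in the same step. At the saddle point the reacting atoms form a ring of three atoms.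

And what is new on the right-hand side? You see a three-membered ring of two carbons and one nitrogen, an aziridine skeleton. N5 bears a formal positive charge, C8, with its one hydrogen, bears a formal negative charge, and C2 and N5 are drawn as stereocentres.

One level throughout, B3LYP-D3(BJ)/def2-SVP, geometries and harmonic frequencies included; 298.15 K, an ideal gas at 1 atm; in this class one molecule passes through the saddle point; each barrier is taken from the minimum at the reactant end of the path. A free energy of activation holds more than the electronic barrier: the changes in zero-point energy and thermal enthalpy, and the entropy change times minus the temperature. A correction of +0.2 kcal/mol leads from this step's barrier of 84.7 kcal/mol in electronic energy to 84.9 kcal/mol in free energy. The class is counted over 77 steps: their median correction is -1.3 kcal/mol, and four in five of them fall between -2.6 kcal/mol and 0.0 kcal/mol; the step told here lies over that range. On a further step of the class take 1.3 kcal/mol off the electronic barrier and keep a margin of 1.3 kcal/mol: that held in at least four of five counted steps. On this step the rule predicts 83.4 kcal/mol, the calculation finds 84.9 kcal/mol, 1.5 kcal/mol away, outside the margin.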